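`FC(c1cc([N+]([O-])=O)c2c(c(=O)[cH:3][c:1](s2)[N:8]2[CH2:7][CH2:6][N:5](c3sccn3)[CH2:2][CH2:4]2)c1)(F)F`

Here the core is a benzene ring fused to a sulfur-containing ring that carries a ketone, and the benzene ring holds a nitro group and a trifluoromethyl group. At C1 of the sulfur ring sits N8 of a piperazine, and N5 on the opposite side of that piperazine is joined to a thiazole through the carbon between its nitrogen and sulfur.

`FC(c1cc([N+]([O-])=O)c2c(c(=O)[cH:3][c:1](s2)[N:8]2[CH2:7][CH2:6][N:5](c3sccn3)[CH2:2][CH2:4]2)c1)(F)F`

The atoms that move are the piperazine ring atoms, C4-C2-N5-C6-C7-N8. The step is a piperazine ring passing out of its chair.

The forecaster began with the chair and read both nitrogens as carrying conjugated groups: N8 pushed through the vinyl unit at C1 into the ring carbonyl, helped by the electron-poor arene, and N5 donated into the thiazole, with both taken as strongly flattened and N8 the flatter. Flattened nitrogens, the forecaster reasoned, made this ring cheaper to distort than a cyclohexane-like ring, with softer torsions about the carbon-nitrogen bonds and no axial hydrogens on nitrogen to add eclipsing or cross-ring strain. The main cost of leaving the chair was then placed in eclipsing along C2-C4 and C6-C7, plus some lost conjugation if a nitrogen had to pyramidalise or its aryl plane had to turn. Flat nitrogens seemed to sit reasonably well in a twist-boat, and the end form was therefore put only modestly above the chair. The barrier was pictured as a half-chair-like state with one ethylene bridge nearly eclipsed, and it was placed below the cyclohexane-like value. The substituents looked far from the moving carbons, apart from mild contacts of the hydrogens on C4 and C7 with the hydrogen on C3 and of those on C2 and C6 with the thiazole nitrogen or sulfur, and these were expected to add little.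

The origin of both energies and geometries is a neural network potential named OrbMol v2. The ring starts as a chair and finishes as a twist-boat. Barriers start from the first minimum, in gas-phase electronic energy. The path passes through a saddle point 5.6 kcal/mol above the start. The barrier comes from a single starting conformer. On the barrier the forecaster gave 8.0 kcal/mol, which is 2.4 kcal/mol too high. The end lies 1.3 kcal/mol above the start. That leaves 4.3 kcal/mol for the reverse step. For the end minus the start the forecast was 4.0 kcal/mol, 2.7 kcal/mol too high.

Now to the nitrogen joined to the sulfur ring. The angle sum at N8 moves from about 350° through 347° in the transition structure to about 350°. The potential stands in for ωB97M-V/def2-TZVPD. At the saddle point the twist about C1-N8 (zero when flat) comes to about 15°. The step stops before the other chair, which was not calculated.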